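Read the labels off `COCC[S:9]C.C1CC1[C:8](=[O:4])[O:3][OH:5]>>COCC[S@:9](C)=[O:5].C1CC1[C:8]([OH:4])=[O:3]`: S9 carries a methyl group and a two-carbon chain that ends in a methoxy group. C8 carries a cyclopropyl ring, the doubly bonded O4 and the singly bonded O3. O3 is joined to O5, and O5 carries H5. The ring on C8 has three carbon atoms.

As drawn, from left to right, this step is an oxidation of a sulfide or thiophene at sulfur by a peracid.

S9-O5 forms and H5-O4 forms; O5-H5 breaks and O5-O3 breaks. What should happen to these four bonds, judged from the structures alone?

The forecaster reasoned that O5 should act as the electrophilic site, with the carbonyl group on C8 accepting electron density as O5-O3 breaks. It expected the lone pair on S9 to act as the nucleophile and push into the antibonding orbital of O5-O3. It thought H5 would stay on O5 at the saddle point and hop over to O4 only once O5-O3 had essentially gone. The forecaster concluded that the path should run in two stages, oxygen transfer and then proton relocation. The forecaster expected an early transition state from a strong nucleophile on sulfur and a very exothermic reaction. The forecaster expected a facile step from the preformed complex.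

Now the path itself. As for the numbers, the level is B3LYP-D3(BJ)/def2-SVP in the gas phase and the energies are given in electronic energy, unless something else is named; a barrier is counted from the complex of the two partners. Bond orders are Wiberg bond orders in the IAO basis. The atoms to look at are S9 and O5: 25% into the stretch of the path in which the bonds change, the electronic energy at B3LYP-D3(BJ)/def2-SVP in the gas phase stands at 13.0 kcal/mol above the complex of the two partners; S9-O5 is 2.31 Å long (bond order 0.31), H5-O4 is 1.74 Å long (0.11), O5-H5 is 0.99 Å long (0.75), O5-O3 is 1.71 Å long (0.64).

Where does the transition state lie? The transition state comes at 34% of the stretch of the path in which the bonds change. Bond by bond at that point, at the transition state, S9-O5 is further along than O5-H5, and O5-O3 is further along than O5-H5 at the transition state. The blind forecast that the transition state would be early holds: judged by how far the bond changes have come, the transition state is early.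

How high is the saddle point? The calculation places it at a barrier in electronic energy above the complex of the two partners at B3LYP-D3(BJ)/def2-SVP in the gas phase that comes to 13.4 kcal/mol. Beside it stands a barrier in electronic energy above the complex of the two partners at ωB97M-V/def2-TZVP//B3LYP-D3(BJ)/def2-SVP in the gas phase that comes to 21.2 kcal/mol. The blind forecast of 11.0 kcal/mol for the barrier in electronic energy above the complex of the two partners at B3LYP-D3(BJ)/def2-SVP in the gas phase lies 2.4 kcal/mol under the calculated value.

Do the bonds change together or one after the other? Along the path S9-O5 changes before O5-H5, and along the path O5-O3 changes before O5-H5. For H5, along the path H5-O4 and O5-H5 change together. S9-O5 reaches half of its change at 49% of the stretch of the path in which the bonds change, and H5-O4 reaches half of its change at 89% of that stretch. The blind forecast that S9-O5 would change before H5-O4 along the path holds: along the path S9-O5 changes before H5-O4. As to the shape of the path, the forecast that the path would run in two stages does not hold: the path has a single stage.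

The next bonds to look at are O5-O3 and O5-H5: 77% into the stretch of the path in which the bonds change, the electronic energy at B3LYP-D3(BJ)/def2-SVP in the gas phase stands at 1.4 kcal/mol above the complex of the two partners; S9-O5 is 1.74 Å long (bond order 0.89), H5-O4 is 1.58 Å long (0.23), O5-H5 is 1.07 Å long (0.63), O5-O3 is 2.23 Å long (0.10). At 77% of that stretch the path is not yet at its end: the energy there lies 42.0 kcal/mol above the minimum at the product end of the path. Over the whole path the calculation finds a reaction energy of -40.6 kcal/mol in electronic energy between the minima at the two ends of the path at B3LYP-D3(BJ)/def2-SVP in the gas phase. A basis as small as def2-SVP describes oxidised sulfur poorly. On the same geometries the more reliable ωB97M-V/def2-TZVP gives this step a reaction energy of -51.8 kcal/mol.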